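Notes to self, for later. Reaction as drawn: `C([C@]12[C@]3(C(=C[C@@H]2C[C@@]3([CH:6]=[O:7])[C@H]2CC[C@H](C)[C@@H]2C1)C(C)C)C(O)=O)O.[OH:5][C:3]([C@@H]1CCC[N:9]1/[CH:11]=[CH:4]\C)=O>>C1[C@@H]([C@H]2[C@@H]([C@@]3(C[C@@H]4[C@@]([C@]3(C(C(C)C)=C4)C(=O)O)(C2)CO)[C@H:6]([OH:7])[C@@H:4](/[CH:11]=[N+:9]2\[C@H]([C:3](=O)[O-:5])CCC2)C)C1)C`

In the substrate, C6 is an aldehyde carbon, double-bonded to O7 and attached to a ring carbon that carries no hydrogen. In the propanal proline enamine, C4 bears a methyl group and is double-bonded to C11, and C11 is bonded to N9, the nitrogen of a five-membered ring. The ring carbon next to N9 carries the carboxylic acid, with C3 as its carbon and H5 on O5.

The change drawn is an addition of a proline enamine to an aldehyde.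

Reading across the arrow: C6-C4 forms and O7-H5 forms, while H5-O5 breaks. C6-O7 and C11-C4 each drop to a single bond, and N9-C11 becomes double. In the product N9 bears a positive charge and the carboxylate group a negative one.

How high is the saddle point of this step? How much does that height depend on the kind of energy quoted? And on where the count begins?

To pin down the terms: the measure is gas-phase electronic energy, from the isolated molecules, unless noted. The origin of geometries and energies is OrbMol v2 (a neural network potential).

Here this step has a barrier that comes to 11.2 kcal/mol in electronic energy above the separated molecules. The path began from a single initial conformer.

The next kind of energy to look at is free energy, with low modes after Grimme. That treatment places each vibration between an oscillator and a free rotor, the softer the vibration the closer to the rotor. The step then has a barrier that comes to 27.0 kcal/mol in free energy (298 K, 1 atm, low modes after Grimme) above the separate molecules. Between these two kinds, the barrier measured from the isolated molecules climbs by 15.8 kcal/mol once free energy is used instead of electronic energy.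

Now the zero, which for two partners has two candidates. Counting from the complex of the two partners instead of the separated molecules adds 11.2 kcal/mol to the electronic barrier. With that second zero the step has a barrier that comes to 22.4 kcal/mol in electronic energy above the complex of the two partners. In free energy the same zero gives a barrier that comes to 23.6 kcal/mol in free energy above the partners' complex.

The step has a reaction energy that comes to 6.0 kcal/mol in electronic energy between the path's two minima (counted from the reactants' complex, not from the isolated molecules). The potential imitates ωB97M-V/def2-TZVPD. The energy of the saddle point was lowered by three tenths of a kcal/mol, to match DFT on steps of this kind. Electronic energies include no zero-point energy, and a hydrogen moves in this step.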